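`C[C:4]#[N+:1][CH2-:3].C[C:6]#[C:8]c1ccc(Cl)cc1`

Notes to self on one step. On the dipole, C4 carries a methyl group and is bonded to N1, which bears the formal positive charge, and C3 is a bare methylene end with the formal negative charge. On the alkyne, C6 carries a methyl group and C8 carries a phenyl ring with chlorine para to the triple bond. The step as drawn: `C[C:4]#[N+:1][CH2-:3].C[C:6]#[C:8]c1ccc(Cl)cc1>>C[C:4]1=[N:1][CH2:3][C:6](C)=[C:8]1c1ccc(Cl)cc1`.

The step drawn here, read from left to right, is a 1,3-dipolar cycloaddition of a nitrile ylide to an alkyne.

C4-C8 and C3-C6 form. The product holds a five-membered ring.

The forecaster reasoned that the high-lying filled orbital at C3 would donate into the empty orbital of the alkyne. It reasoned that the aryl ring on C8 would help the C3-C6 bond get started. The methyl on C6 was thought to work against that a bit. The forecaster argued that an internal alkyne would react less readily than a terminal one. For the overall energy, the forecaster reasoned that two new sigma bonds would replace one alkyne pi bond and the dipolar pi system of the ylide. It expected the stored energy of the ylide to outweigh the cost of losing that alkyne pi bonding.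

Now the climb itself. What follows is electronic energy at ωB97M-V/def2-TZVP on geometries from B3LYP-D3(BJ)/def2-SVP in the gas phase wherever nothing else is named, with each barrier counted from the separated molecules. The saddle point stands at a barrier of 9.2 kcal/mol in electronic energy above the separated molecules at ωB97M-V/def2-TZVP//B3LYP-D3(BJ)/def2-SVP in the gas phase. The blind forecast of 11.0 kcal/mol for the barrier in electronic energy above the separated molecules at ωB97M-V/def2-TZVP//B3LYP-D3(BJ)/def2-SVP in the gas phase was 1.8 kcal/mol too high, which counts as a hit.

Zero-point energy is the vibrational energy a molecule keeps even in its lowest vibrational state. Including it, the calculation arrives at a barrier of 9.9 kcal/mol in electronic energy with zero-point energy above the separated molecules at ωB97M-V/def2-TZVP//B3LYP-D3(BJ)/def2-SVP in the gas phase. Going from electronic energy to electronic energy with zero-point energy at B3LYP-D3(BJ)/def2-SVP in the gas phase moves the barrier, counted from the separated molecules, by 0.7 kcal/mol, which counts as about the same. Enthalpy comes next, with a barrier of 9.7 kcal/mol in enthalpy above the separated molecules at ωB97M-V/def2-TZVP//B3LYP-D3(BJ)/def2-SVP in the gas phase.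

Free energy is the next kind to write down, and the computed climb is a barrier of 22.3 kcal/mol in free energy (harmonic, 1 atm) above the separated molecules at ωB97M-V/def2-TZVP//B3LYP-D3(BJ)/def2-SVP in the gas phase. Going from electronic energy to free energy (harmonic, 1 atm) at B3LYP-D3(BJ)/def2-SVP in the gas phase raises the barrier, counted from the separated molecules, by 13.1 kcal/mol. Handling the low modes differently brings a barrier of 22.9 kcal/mol in free energy (low modes after Grimme, 1 atm) above the separated molecules at ωB97M-V/def2-TZVP//B3LYP-D3(BJ)/def2-SVP in the gas phase. The other standard state has a barrier of 20.4 kcal/mol in free energy (harmonic, 1 M) above the separated molecules at ωB97M-V/def2-TZVP//B3LYP-D3(BJ)/def2-SVP in the gas phase. Both options at once come to a barrier of 21.0 kcal/mol in free energy (low modes after Grimme, 1 M) above the separated molecules at ωB97M-V/def2-TZVP//B3LYP-D3(BJ)/def2-SVP in the gas phase.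

Now the same geometries under other functionals and basis sets. On the geometries optimised at B3LYP-D3(BJ)/def2-SVP, the saddle point's and those of the minima on both sides, the barrier in electronic energy above the separated molecules in the gas phase comes to 6.3 kcal/mol at B3LYP-D3(BJ)/def2-SVP, 13.0 kcal/mol at B3LYP/6-31G(d), 6.7 kcal/mol at PBE0-D3(BJ)/def2-TZVP, 8.5 kcal/mol at ωB97X-D/def2-SVP and 9.2 kcal/mol at ωB97M-V/def2-TZVP. Taking them one at a time, set against B3LYP-D3(BJ)/def2-SVP, B3LYP/6-31G(d)//B3LYP-D3(BJ)/def2-SVP raises the barrier, counted from the separated molecules, by 6.7 kcal/mol, both in electronic energy in the gas phase. Next, set against B3LYP-D3(BJ)/def2-SVP, PBE0-D3(BJ)/def2-TZVP//B3LYP-D3(BJ)/def2-SVP moves the barrier, counted from the separated molecules, by 0.4 kcal/mol, which counts as about the same, both in electronic energy in the gas phase. Then, set against B3LYP-D3(BJ)/def2-SVP, ωB97X-D/def2-SVP//B3LYP-D3(BJ)/def2-SVP raises the barrier, counted from the separated molecules, by 2.2 kcal/mol, both in electronic energy in the gas phase.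

Last, where the step leads. The path ends with a reaction energy in electronic energy between the minima at the two ends of the path at ωB97M-V/def2-TZVP//B3LYP-D3(BJ)/def2-SVP in the gas phase that comes to -90.1 kcal/mol. The geometry's own level has a reaction energy in electronic energy between the minima at the two ends of the path at B3LYP-D3(BJ)/def2-SVP in the gas phase that comes to -83.5 kcal/mol. The separated molecules give a reaction energy in electronic energy between the separate, relaxed molecules of the two sides at ωB97M-V/def2-TZVP//B3LYP-D3(BJ)/def2-SVP in the gas phase that comes to -94.8 kcal/mol. The blind forecast of -60.0 kcal/mol for the reaction energy in electronic energy between the separate, relaxed molecules of the two sides at ωB97M-V/def2-TZVP//B3LYP-D3(BJ)/def2-SVP in the gas phase was 34.8 kcal/mol too high.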